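`CC(=O)c1ccc([SiH2:9][CH2:6]/[CH:3]=[CH:4]/C)cc1`

The bond you have to make is Si9-C4 and the bond you have to break is Si9-C6, and you can read both off the reaction as drawn: `CC(=O)c1ccc([SiH2:9][CH2:6]/[CH:3]=[CH:4]/C)cc1>>CC(=O)c1ccc([SiH2:9][C@@H:4](C)[CH:3]=[CH2:6])cc1`. The step drawn here, read from left to right, is a 1,3-silyl shift of an allylsilane. What are you looking at on the left? It is a silane whose silicon atom, Si9, carries four things: two hydrogens, a benzene ring and the carbon C6. The benzene ring bears an acetyl group para to Si9, and that group stands unchanged on both sides of the arrow. What hangs on Si9 through C6? A chain of four carbons. C6 is a methylene carbon, joined by a single bond to C3, and C3 is joined by a double bond to C4. C3 carries one hydrogen, C4 carries one hydrogen and a methyl group, and the double bond is drawn trans, with C6 and that methyl group on opposite sides. The reactant has no stereocentre. Which other bonds change in this step? Look along the chain: C3-C4 drops to a single bond, and C6-C3 rises to a double bond. So what is new on the right? Si9 is bonded to C4, and C4 now bears Si9, the methyl group, one hydrogen and C3, which makes it a stereocentre, drawn as one of its two mirror forms. C6 is the methylene end of a vinyl group. Both barriers are electronic energies in the gas phase, counted from the reactant at its lowest located minimum, on geometries from B3LYP-D3(BJ)/def2-SVP. 49.1 kcal/mol at B3LYP/def2-SVP, 48.8 kcal/mol at B3LYP-D3(BJ)/def2-SVP: this step's barrier moves by -0.3 kcal/mol between the two. Over 34 steps of the class, computed alike, that change has a median of -1.9 kcal/mol; its middle eight tenths run from -2.8 kcal/mol to -0.3 kcal/mol: this step lies at the upper edge of that span. The barrier at B3LYP/def2-SVP with the class's median added came within 1.6 kcal/mol of the barrier at B3LYP-D3(BJ)/def2-SVP in eight of ten or more of these steps: allow for as much on a next step of the class. For this step the sum is 47.2 kcal/mol and the barrier at B3LYP-D3(BJ)/def2-SVP 48.8 kcal/mol: 1.6 kcal/mol apart, within the allowance.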